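Student: I am stuck on this step, `C/[N:3]=[C:9](C)/[CH:2]=[C:5](/c1ccccn1)[CH3:6]>>C[NH:3]/[C:9](C)=[CH:2]\[C:5](c1ccccn1)=[CH2:6]`: which bonds change, and how high is the climb?

Tutor: Let us stay at the reactant end for a while, with the labelled structure `C/[N:3]=[C:9](C)/[CH:2]=[C:5](/c1ccccn1)[CH3:6]`. Read it from the left. N3 carries a methyl group and is double-bonded to C9. C9 carries another methyl group and is joined by a single bond to C2. C2 is double-bonded to C5. C5 holds a pyridine ring and the methyl carbon C6, and H6 is one of the three hydrogens on C6. So the chain runs N3, C9, C2, C5, C6, with two double bonds along it.

Now put the product beside it, `C[NH:3]/[C:9](C)=[CH:2]\[C:5](c1ccccn1)=[CH2:6]`. Here the former H6 is bonded to N3, and C6 has become a methylene end on C5. The pyridine ring is drawn alike on both sides, and so are the two methyl groups. The drawing gives two bonds to H6 that change: H6-N3 forms and H6-C6 breaks. Along the chain the double bonds shift as well: C6-C5 rises to a double bond, C2-C9 rises to a double bond, C5-C2 drops to a single bond and C9-N3 drops to a single bond.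

The step drawn here, read from left to right, is a [1,5] sigmatropic shift of hydrogen from a methyl group, cis to the imine carbon and facing the lone pair of nitrogen, to the nitrogen of a 1-azadiene, giving a dienamine.

Two conventions are needed for walking along the path. The level is B3LYP-D3(BJ)/def2-SVP in the gas phase, the energies are given in electronic energy and a barrier is counted from the minimum at the reactant end of the path, unless something else is named. By bond order is meant the Wiberg bond order in the IAO basis, by charge the IAO charge. The path has a single stage.

Where does the transition state lie? The transition state lies at 40% of the stretch of the path in which the bonds change. And how do the bond orders place it, early or late? Early or late is judged here by the bond orders: on average the two forming and breaking bonds have come 51% of their way at the transition state (early under 40%, late over 60%), which makes it central; the place on the way, in per cent of the stretch, is a second measure.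

How high does the path stand at that saddle point? The calculation finds a barrier that comes to 23.2 kcal/mol in electronic energy above the minimum at the reactant end of the path at B3LYP-D3(BJ)/def2-SVP in the gas phase. A second evaluation on the same geometries gives a barrier that comes to 26.7 kcal/mol in electronic energy above the minimum at the reactant end of the path at ωB97M-V/def2-TZVP//B3LYP-D3(BJ)/def2-SVP in the gas phase.

Now follow H6 onward along the path. What do H6-N3 and H6-C6 measure at the next point worth stopping at? Once 49% of the stretch of the path in which the bonds change lies behind, the electronic energy at B3LYP-D3(BJ)/def2-SVP in the gas phase has come to 20.6 kcal/mol above the minimum at the reactant end of the path; H6-N3 measures 1.16 Å (bond order 0.62), H6-C6 measures 1.54 Å (0.27). Keep watching the same two bonds to H6: once 99% of that stretch lies behind, the energy has come to 8.3 kcal/mol; H6-N3 measures 1.02 Å (bond order 0.83), H6-C6 measures 1.93 Å (0.06).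

The point at 99% of that stretch is not the path's end: its energy stands 5.4 kcal/mol above the minimum at the product end of the path. The step as a whole comes with a 2.9 kcal/mol reaction energy in electronic energy between the minima at the two ends of the path at B3LYP-D3(BJ)/def2-SVP in the gas phase.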